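Exam question: trace the step `N#Cc1ccc([N:3]=[N+:5]=[N-:1])cc1.C1C[CH:9]=[CH:4]O1>>N#Cc1ccc([N:3]2[N:5]=[N:1][C@H:4]3OCC[C@@H:9]23)cc1` from the reactant end of its path to the product end, stating the height of the barrier and the place of the transition state.

Two bonds have to be made, N3-C9 and N1-C4, and no bond has to be broken outright. N3-N5 drops to a single bond, and C9-C4 drops to a single bond as well. As drawn, from left to right, this step is a 1,3-dipolar cycloaddition of an azide to an alkene.

In the azide `N#Cc1ccc([N:3]=[N+:5]=[N-:1])cc1`, N3 is the nitrogen on the benzene ring, N5 is the central nitrogen with the formal positive charge, and N1 is the terminal nitrogen with the formal negative charge. The benzene ring carries a cyano group para to N3, and the cyano group and the benzene ring are drawn alike on both sides. In the partner `C1C[CH:9]=[CH:4]O1`, C4 is the ring carbon bonded to the oxygen, and C9 is its doubly bonded neighbour, which is joined to a methylene group. The two methylene groups and the oxygen take part in no drawn bond change. So the terminal nitrogen of the azide ends on the carbon that bears the oxygen, and the nitrogen with the benzene ring ends on the other alkene carbon. The product `N#Cc1ccc([N:3]2[N:5]=[N:1][C@H:4]3OCC[C@@H:9]23)cc1` holds a new ring of five atoms, three nitrogens and two carbons. This new ring shares the C9-C4 bond with the ring of the partner.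

Here the level is B3LYP-D3(BJ)/def2-SVP in the gas phase, energies are told in electronic energy and a barrier is measured from the complex of the two partners, save where something else is named. By bond order is meant the Wiberg bond order in the IAO basis, by charge the IAO charge.

Where does the transition state lie? 41% of the stretch of the path in which the bonds change lies before the transition state. Look at N3 and C9, and at N1 and C4: once 41% of the stretch of the path in which the bonds change lies behind, the electronic energy at B3LYP-D3(BJ)/def2-SVP in the gas phase has come to 20.9 kcal/mol above the complex of the two partners; N3-C9 measures 2.19 Å (bond order 0.30), N1-C4 measures 2.14 Å (0.34).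

How high is the barrier? The calculation gives a 20.9 kcal/mol barrier in electronic energy above the complex of the two partners at B3LYP-D3(BJ)/def2-SVP in the gas phase. Beside it stands a 26.0 kcal/mol barrier in electronic energy above the complex of the two partners at ωB97M-V/def2-TZVP//B3LYP-D3(BJ)/def2-SVP in the gas phase.

How far have the two forming bonds come at the transition state? The two forming bonds have made 34% of their change in bond order at the transition state, on average: by that measure (under 40% early, over 60% late) it is early; where it lies on the way, in per cent of the stretch, is another measure. The path has a single stage.

Next, look again at N3-C9 and N1-C4: once 74% of the stretch of the path in which the bonds change lies behind, the electronic energy at B3LYP-D3(BJ)/def2-SVP in the gas phase has come to 7.8 kcal/mol above the complex of the two partners; N3-C9 measures 1.88 Å (bond order 0.68), N1-C4 measures 1.76 Å (0.74). From the point at 74% of that stretch the energy has 31.5 kcal/mol yet to fall to the minimum at the product end of the path. The whole step has a reaction energy of -23.7 kcal/mol in electronic energy between the minima at the two ends of the path at B3LYP-D3(BJ)/def2-SVP in the gas phase.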